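Student: How high is the barrier when `[H]/N=C/NC(=O)O` falls apart into `[H]/N=C/O` and `N=C=O`, and what does the transition state look like?

Tutor: Let us begin with what a forecaster could see and what stayed hidden. Visible were the drawn structures, the bonds that change, and the method that was going to be used. Hidden was every number of the calculation. The drawing is `[H]/N=[CH:6]/[NH:4][C:5](=O)[OH:1]>>[H]/N=[CH:6]/[OH:1].O=[C:5]=[NH:4]`. Reading it, C6-O1 forms, N4-C6 breaks and C5-O1 breaks. The atoms O1, C5, N4 and C6 are the ones that react.

Now the forecast. The forecaster reasoned that a small cyclic transition state would be costly. It thought that the carbon atom being handed over would have to pass between the leaving nitrogen and the arriving oxygen. The forecaster pictured three things that should soften this cost. The lone pairs of the hydroxyl oxygen were expected to reach the migrating carbon easily. The nitrogen was expected to feed its lone pair toward the carbamate carbon, which should make the isocyanate fragment a good leaving partner. The imine carbon was thought to be electrophilic enough to accept the oxygen. From this the forecaster concluded that the barrier should lie above that of a simple proton shift and below that of a thermal shift of a saturated group. For the geometry it expected the bond to nitrogen to be stretched but still present, and it expected the new bond to oxygen to be still long. The forecaster judged bond making and bond breaking to be alike in extent, and it inferred that the saddle point would stand in the middle of the path.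

Then the calculation, beginning with geometry. The reacting atoms form a ring of four atoms at the saddle point. In the starting minimum the optimised structure has N4-C6 measuring 1.39 Å at the reactant end of the path. The saddle point shows N4-C6 measuring 1.78 Å at the transition state. On this distance, the forecast of 1.65 Å for N4-C6 is 0.13 Å shorter than the calculated value and counts as a hit. The new bond to oxygen shows up as C6-O1 measuring 1.62 Å, and the product minimum has C6-O1 measuring 1.33 Å at the product end of the path. The blind forecast of 1.95 Å for C6-O1 at the transition state is 0.33 Å longer than the calculated value.

How far have the bonds come? A word on terms: by bond order is meant the Wiberg bond order in the IAO basis, by charge the IAO charge, at B3LYP-D3(BJ)/def2-SVP. Counted that way, C6-O1 stands at 54% of its change in bond order at the transition state, and N4-C6 stands at 54% of its change in bond order. For the third bond, C5-O1 stands at 46% of its change in bond order. Over all of them, the three forming and breaking bonds have made 51% of their change in bond order on average. As for where the saddle point stands, the blind forecast that the transition state would be central holds: the saddle point is central.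

That leaves the energy, which needs its convention: the level is ωB97M-V/def2-TZVP//B3LYP-D3(BJ)/def2-SVP in the gas phase and the energies are given in electronic energy, unless something else is named; a barrier is counted from the minimum at the reactant end of the path. The computed climb is a 75.2 kcal/mol barrier in electronic energy above the minimum at the reactant end of the path at ωB97M-V/def2-TZVP//B3LYP-D3(BJ)/def2-SVP in the gas phase. Set against that, the blind forecast of 37.0 kcal/mol for the barrier in electronic energy above the minimum at the reactant end of the path at ωB97M-V/def2-TZVP//B3LYP-D3(BJ)/def2-SVP in the gas phase lies 38.2 kcal/mol under the calculated value.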